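The forecaster's first thought went to the reaction as drawn: `CC(C)[C:3]1=[C:6](Cl)[CH2:5][S:9](=O)(=O)[CH2:2]1>>CC(C)[C:3]([C:6](Cl)=[CH2:5])=[CH2:2].O=[S:9]=O`. The step drawn here, read from left to right, is a cheletropic loss of sulfur dioxide from a 3-sulfolene to a diene.

The ring on the left has five members, one sulfur and four carbons. The sulfur carries two oxygens and sits between two methylene groups. Read off the labels, S9 is joined to C2 and to C5, and the ring double bond runs between C3 and C6. C3 bears the isopropyl group and C6 bears the chlorine. On the right the ring has opened. C5-S9 and C2-S9 break, and the sulfur leaves with both of its oxygens as a small molecule of its own. C5-C6 rises to a double bond, C3-C2 rises to a double bond, and C6-C3 drops to a single bond. Each end of the new diene is a bare methylene. The isopropyl group and the chlorine stay on their carbons from left to right, and none of their bonds stands among the changes.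

The forecaster pictured both carbon-sulfur bonds stretching at once. It reasoned that groups on the alkene carbons would act on those bonds only lightly. The barrier was expected to sit close to the intrinsic value for this step. Both bonds should be stretched at the saddle point yet still unbroken. The forecaster reasoned that the chlorine on C6 would bring a slight asymmetry and leave C5-S9 the longer of the two. The geometry should sit roughly midway between the two ends of the step, so the forecaster judged it central.

Now to the calculation. Unless something else is named, an energy here is a free energy (harmonic, 1 atm) at ωB97M-V/def2-TZVP on geometries from B3LYP-D3(BJ)/def2-SVP in the gas phase, and a barrier is counted from the minimum at the reactant end of the path. The path runs in one stage. What does the whole step cost from end to end? Going from the ring to the open chain and sulfur dioxide comes out with a reaction energy of 11.2 kcal/mol in free energy (harmonic, 1 atm) between the minima at the two ends of the path at ωB97M-V/def2-TZVP//B3LYP-D3(BJ)/def2-SVP in the gas phase. How high is the climb on the way there? The barrier in free energy (harmonic, 1 atm) above the minimum at the reactant end of the path in the gas phase, always with the saddle point and the minima on both sides as optimised at B3LYP-D3(BJ)/def2-SVP, comes to 18.5 kcal/mol at B3LYP-D3(BJ)/def2-SVP, 23.1 kcal/mol at B3LYP/6-31G(d), 29.3 kcal/mol at M06-2X/6-31G(d), 31.5 kcal/mol at M06-2X/def2-TZVP and 33.7 kcal/mol at ωB97M-V/def2-TZVP. The blind forecast of 35.0 kcal/mol for the barrier in free energy (harmonic, 1 atm) above the minimum at the reactant end of the path at ωB97M-V/def2-TZVP//B3LYP-D3(BJ)/def2-SVP in the gas phase lies 1.3 kcal/mol over the calculated value and counts as a hit.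

Next come the two bonds to sulfur. The ring starts out with C5-S9 measuring 1.84 Å at the reactant end of the path and C2-S9 measuring 1.83 Å. The optimised structure at the top of the climb has C5-S9 measuring 2.23 Å at the transition state. The forecast of 2.45 Å for C5-S9 is 0.22 Å longer than the calculated value. The partner bond comes in with C2-S9 measuring 2.41 Å. The forecast of 2.35 Å for C2-S9 is 0.06 Å shorter than the calculated value and counts as a hit. Side by side, C5-S9 at the transition state, 2.23 Å, is shorter than C2-S9, 2.41 Å. The forecast that C5-S9 would be the longer of the two does not hold.

What do the bonds look like in electronic terms? Bond orders are Wiberg bond orders in the IAO basis and charges are IAO charges, at B3LYP-D3(BJ)/def2-SVP. The two links to sulfur carry a C5-S9 bond order of 0.39 at the transition state and a C2-S9 bond order of 0.30. The carbon frame carries a C5-C6 bond order of 1.34, a C3-C2 bond order of 1.41 and a C6-C3 bond order of 1.40. Which way do the charges run on the atoms that let go of each other? The sulfur atom shows a charge of 1.92 e on S9 at the reactant end of the path and then a charge of 1.51 e on S9 at the transition state. C5 shows a charge of -0.45 e on C5 at the reactant end of the path and then a charge of -0.35 e on C5 at the transition state. C2 shows a charge of -0.44 e on C2 at the reactant end of the path and then a charge of -0.31 e on C2 at the transition state.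

How far have the breaking bonds come? C5-S9 has made 51% of its change in bond order, and C2-S9 has made 60% of its change in bond order. On average the two breaking bonds stand at 56% of their change in bond order, and the balance between them stands at a synchronicity of 0.92 at the transition state. The blind forecast that the transition state would be central holds: the saddle point is central.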